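`[N-:1]=[N+:7]=[O:4].C[C:5]#[C:3]c1cc(F)cc(F)c1`

Look at the two alkynes as drawn. Each has a methyl group on C5, and the group on C3 is what differs. In one it is a 3,5-difluorophenyl ring joined straight to the triple bond, as in `CC#Cc1cc(F)cc(F)c1`; in the other it is a benzyl group, with a methylene between the ring and the alkyne, as in `CC#CCc1ccccc1`. The partner in both reactions is `[N-]=[N+]=O`, and the reaction as drawn is `[N-:1]=[N+:7]=[O:4].C[C:5]#[C:3]c1cc(F)cc(F)c1>>C[c:5]1[n:1][n:7][o:4][c:3]1-c1cc(F)cc(F)c1`. Two bonds form, O4-C3 and N1-C5. The product is a five-membered ring. The changed group sits on C3, an atom that gains a bond.

The forecaster expected C3 to carry a developing positive charge on the way to the transition state. It reasoned that an aryl ring joined directly to C3 would spread that charge into its pi system. The forecaster thought that this conjugation would also raise the filled pi level of the alkyne. A benzyl group would offer no direct conjugation with that charge. The two meta fluorines should blunt the effect and trim the margin. The forecaster concluded that the 3,5-difluorophenyl member would have the lower barrier by a clear margin.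

The level here is ωB97M-V/def2-TZVP//B3LYP-D3(BJ)/def2-SVP in the gas phase and the kind of energy electronic energy, save where another is named; a barrier is measured from the complex of the two partners. The blind forecast that the 3,5-difluorophenyl member would have the lower barrier does not hold: the barrier in electronic energy above the complex of the two partners at ωB97M-V/def2-TZVP//B3LYP-D3(BJ)/def2-SVP in the gas phase for the benzyl member, 31.6 kcal/mol, is lower than that for the 3,5-difluorophenyl member, 33.1 kcal/mol. Across the pair, the barrier in electronic energy above the complex of the two partners at ωB97M-V/def2-TZVP//B3LYP-D3(BJ)/def2-SVP in the gas phase of the 3,5-difluorophenyl member lies 1.5 kcal/mol above that of the benzyl member. Concerning the margin, the blind forecast of 2.0 kcal/mol for the gap by which the 3,5-difluorophenyl member would lie below the other, both barriers taken in electronic energy above the complex of the two partners at ωB97M-V/def2-TZVP//B3LYP-D3(BJ)/def2-SVP in the gas phase, came out 3.5 kcal/mol too large.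

Now each transition state, starting with O4-C3, the bond that closes on the carbon carrying the changed group. By bond order is meant the Wiberg bond order in the IAO basis, at B3LYP-D3(BJ)/def2-SVP. The two members are about the same in the O4-C3 distance, the share of its change in bond order that O4-C3 has made and the share of its change in bond order that N1-C5 has made, all at the transition state. N1-C5 closes at the other end of the alkyne, on the carbon with the methyl group. Here the calculation has an N1-C5 distance of 2.02 Å at the transition state of the 3,5-difluorophenyl member, and beside it stands an N1-C5 distance of 2.05 Å at the transition state of the benzyl member. As to where the two saddle points stand on the path, the transition state is early in both members. With the ring closed, the reaction energy in electronic energy between the minima at the two ends of the path at ωB97M-V/def2-TZVP//B3LYP-D3(BJ)/def2-SVP in the gas phase for the benzyl member, -43.2 kcal/mol, is lower than that for the 3,5-difluorophenyl member, -41.3 kcal/mol.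

One more pair of barriers remains. The 3,5-difluorophenyl member has a 29.1 kcal/mol barrier in electronic energy above the complex of the two partners at B3LYP-D3(BJ)/def2-SVP in the gas phase for the 3,5-difluorophenyl member. The benzyl member has a 27.7 kcal/mol barrier in electronic energy above the complex of the two partners at B3LYP-D3(BJ)/def2-SVP in the gas phase for the benzyl member.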